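What can we say about this barrier before anything is computed for this molecule? Let us begin with what stands on the board. One partner is `N[N:7]=[C:3]=O`, a chain in which N7 is doubly bonded to C3 and C3 carries a second double bond to an oxygen; N7 also bears an amino group. The other partner is `N[CH:5]=[O:6]`, where C5 is doubly bonded to O6 and holds an amino group and a hydrogen. The product is `N[N:7]1[C:3](=O)[O:6][C@H:5]1N`. Reading it against the two partners, we see a ring of four atoms made of N7, C3, O6 and C5. Two bonds form: N7-C5 is a new bond and C3-O6 is a new bond. In the drawings N7-C3 drops to a single bond, and C5-O6 drops to a single bond too. The outer oxygen on C3 keeps its double bond, and both amino groups stay where they were.

With the bond changes written down, we can ask which computed reactions belong beside this one.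

The class is defined by the bonds that form and change their bond order (N7-C5 and C3-O6 form, and C5-O6 and N7-C3 change their bond order), by two reactant molecules and by the RGD1 data set, computed anew at B3LYP-D3(BJ)/def2-SVP; nothing else is shared by rule. The numbers of the class are counted over the 34 reactions of this class from the RGD1 data set that we have computed anew, each with a path of our own that joins its two ends.

Before we lean on such a collection we want a word on the energies themselves: barriers are counted from the complex of the two partners; unless something else is named they are given in electronic energy, in the gas phase, at ωB97M-V/def2-TZVP//B3LYP-D3(BJ)/def2-SVP. How close does the card come when it is turned on its own members? The count over those reactions yields a mean absolute error of 10.0 kcal/mol for the card's own estimate of the barrier in electronic energy (the median of the other members), each member left out in turn. That is the width of the instrument we are holding, and we keep it on the board while we go on.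

Now the anchor. We write down a median barrier of the class of 41.6 kcal/mol in electronic energy above the complex of the two partners. It is a median, and it is not this reaction's barrier.

What does the card then say for our pair of partners? In the comparison, the class card's estimate of 42.1 kcal/mol for the barrier in electronic energy above the complex of the two partners at ωB97M-V/def2-TZVP//B3LYP-D3(BJ)/def2-SVP in the gas phase, made without this reaction, came out 22.8 kcal/mol too high.

For the case itself, the path between the two minima has a barrier of 19.3 kcal/mol in electronic energy above the complex of the two partners at ωB97M-V/def2-TZVP//B3LYP-D3(BJ)/def2-SVP in the gas phase. At the far end of that path we find a reaction energy of -8.0 kcal/mol in electronic energy between the minima at the two ends of the path at ωB97M-V/def2-TZVP//B3LYP-D3(BJ)/def2-SVP in the gas phase.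

The lengths remain. How far apart are the atoms of the two new bonds at the saddle points of the class? For one bond the spread runs between a 10th-percentile N7-C5 length of 1.54 Å at the transition states of the class and a 90th-percentile N7-C5 length of 2.22 Å. For the other we note a median C3-O6 length of 1.83 Å, flanked by a 10th-percentile C3-O6 length of 1.61 Å and a 90th-percentile C3-O6 length of 2.16 Å.

And where do these two distances stand in our own four-atom ring of reacting atoms? The optimised saddle point has 2.31 Å for N7-C5 and 1.59 Å for C3-O6 at the transition state. Set against that geometry, the class card's estimate of 1.94 Å for N7-C5 at the transition state, made without this reaction, came out 0.37 Å too short. Likewise, the class card's estimate of 1.84 Å for C3-O6 at the transition state, made without this reaction, came out 0.25 Å too long.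

Which of the two new bonds has come further at that point, and where on the path does the point lie? To speak of progress we need a measure: the bond orders are of Wiberg's kind, in the IAO basis, at B3LYP-D3(BJ)/def2-SVP. By that measure, at the transition state, N7-C5 is less advanced than C3-O6. As for its place on the path, the saddle point is early.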